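Bonds first, read off the drawn reaction: `C[C@H:2]1[CH:9]=[C:3](c2ccc([N+](=O)[O-])cc2)[CH2:7][S:4]1(=O)=O>>C/[CH:2]=[CH:9]\[C:3](c1ccc([N+](=O)[O-])cc1)=[CH2:7].O=[S:4]=O`.

C2-S4 and C7-S4 are the two bonds that have to break, and both run to the one sulfur atom, S4, which leaves with its two oxygens as sulfur dioxide. No two atoms that start apart have to be joined. Between the carbons, C2-C9 rises to a double bond, C3-C7 rises to a double bond, and C9-C3 drops to a single bond.

The starting material is a five-membered cyclic sulfone with a methyl group and an aryl group on its ring. Going round, S4 is joined to C2, C2 to C9, C9 to C3, C3 to C7, and C7 back to S4. S4 carries two oxygens, each doubly bonded. C2 bears the methyl group and one hydrogen, and it is the one stereocentre of the molecule. C9 bears one hydrogen and C7 two. C3 bears a phenyl ring with a nitro group para to the point of attachment.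

The organic product is an open-chain diene. C7 is now a terminal methylene, and across C2-C9 the methyl group and C3 are drawn cis.

35 reactions that we have computed ourselves make up a card (a summary in numbers, counted over reactions of one class) of this reaction's class: each is, as drawn, a cheletropic loss of sulfur dioxide from a 3-sulfolene to a diene; they all start from a 3-sulfolene with a methyl group on a saturated ring carbon and a group on a double-bond carbon; for each the path counted is the one that forms the new stereogenic double bond in the (Z) form. The card's reactions differ from one another in the group on the double-bond carbon farther from the methyl group; in all else that is drawn they are alike. All energies here are electronic, at ωB97M-V/def2-TZVP//B3LYP-D3(BJ)/def2-SVP in the gas phase, and a barrier is measured from the minimum at the reactant end of the path. The card's median barrier is 37.7 kcal/mol, and eight of ten of its barriers lie between 36.5 kcal/mol and 39.0 kcal/mol. How far the median of the others carries as an estimate, the members show: left out in turn and given it, they are missed by 0.9 kcal/mol on the mean; for 94% of them it lies within two kcal/mol. For this reaction, left out of the count, the card says 37.7 kcal/mol. Computed, this reaction's barrier comes to 37.7 kcal/mol. The range of eight in ten of the card's barriers has this one inside it. The estimate meets the calculated barrier to the tenth; the card's mean error is 0.9 kcal/mol. The card tells the two breaking bonds by their length: in each of its reactions the shorter one and the longer one; at the saddle point, for the shorter breaking bond (C7-S4 here) the card's middle eight tenths run from 2.16 Å to 2.30 Å, the card's estimate is 2.24 Å, the calculated length 2.26 Å; for the longer breaking bond (C2-S4 here) the card's middle eight tenths run from 2.42 Å to 2.52 Å, the card's estimate is 2.47 Å, the calculated length 2.44 Å.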